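The problem as it is set: for the step `C=C[N:4]=[CH2:5].[OH:8][CH2:3][CH2:7][CH3:11]>>[O:8]=[CH2:3].[CH2:11]=[CH2:7].C=C[NH:4][CH3:5]`, how high is the barrier, and where does the transition state stand between the two sides? The convention of the answer is fixed: barriers are counted from the separate reactants, each as the data set optimised it on its own; unless something else is named they are given in electronic energy, in the gas phase, at B3LYP-D3/TZVP. Bond orders and charges are ours, at B3LYP-D3(BJ)/def2-SVP on the geometries of the RGD1 data set; the energies are that set's own, at B3LYP-D3/TZVP; the set assigned the saddle point to this reaction with a trained classifier, and it reports no path followed from it at a DFT level.

What has to be known to begin with is which bonds change, and that can be read off the drawn structures. The alcohol `[CH3:11][CH2:7][CH2:3][OH:8]` gives two hydrogens to the imine `C=C[N:4]=[CH2:5]`. O8-H8 breaks and H8-N4 forms. C11-H11 breaks and H11-C5 forms. The carbon chain of the alcohol is cut as well: C3-C7 breaks. In the products C3-O8 rises to a double bond, C7-C11 rises to a double bond, and C5-N4 drops to a single bond. The reacting atoms H8, O8, C3, C7, C11, H11, C5 and N4 close a ring of eight atoms at the saddle point. Three molecules stand on the product side.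

What would one say of the cost from the structures alone? The forecaster reasoned that the cleavage of the carbon-carbon bond and of the unactivated methyl carbon-hydrogen bond should carry the electronic cost, and that the emerging double bonds would repay it only in part at the transition state. The forecaster thought that hydrogenating the imine would pay for the fragmentation. The forecaster concluded that the barrier should be high. For the methyl hydrogen it expected a moderately stretched bond to its carbon. The forecaster argued that the carbon-carbon bond should be stretched substantially without being broken, since its cleavage would depend on carbonyl character at oxygen and double-bond character at the neighbouring carbons.

How high is the climb, then? The calculation gives a 59.0 kcal/mol barrier in electronic energy at B3LYP-D3/TZVP in the gas phase (above the separate reactants, each as the data set optimised it on its own). On the barrier: the blind forecast of 46.0 kcal/mol for the barrier in electronic energy at B3LYP-D3/TZVP in the gas phase (above the separate reactants, each as the data set optimised it on its own) lies 13.0 kcal/mol under the calculated value. What lies on the other side has to be known too. For the balance of the two sides the calculation gives a reaction energy in electronic energy at B3LYP-D3/TZVP in the gas phase (between the molecules of the two sides, each as the data set optimised it on its own) that comes to 20.1 kcal/mol. At this level, then, the calculation does not bear out the forecaster's guess that hydrogenating the imine would pay for the fragmentation. For the way back it gives a reverse barrier in electronic energy at B3LYP-D3/TZVP in the gas phase (above the separate products, each as the data set optimised it on its own) that comes to 38.9 kcal/mol.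

Next, the geometry of the ring. The saddle point shows 1.28 Å for H11-C5 and 1.04 Å for H8-N4 and 1.40 Å for C11-H11 and 1.77 Å for C3-C7 and 1.74 Å for O8-H8 at the transition state. On the methyl carbon-hydrogen bond: the forecast of 1.38 Å for C11-H11 is 0.02 Å shorter than the calculated value and counts as a hit. On the carbon-carbon bond: the forecast of 2.05 Å for C3-C7 is 0.28 Å longer than the calculated value.

Distances alone do not say what share of its change each bond has made; a second measure is needed. Its definition comes before its use: bond orders are Wiberg bond orders in the IAO basis and charges are IAO charges, at B3LYP-D3(BJ)/def2-SVP on the data set's geometries. For the hydrogen given by oxygen, O8-H8 stands at 86% of its change in bond order at the transition state, and H8-N4 stands at 84% of its change in bond order. For the hydrogen given by the methyl group, C11-H11 stands at 60% of its change in bond order, and H11-C5 stands at 58% of its change in bond order. How do the two transfers compare? At the transition state, H8-N4 is further along than H11-C5. That leaves the cut in the chain: C3-C7 stands at 34% of its change in bond order at the transition state, and C11-H11 is further along than C3-C7 at the transition state. The two bonds that take up double-bond character show a C3-O8 bond order of 1.35 at the transition state and a C7-C11 bond order of 1.26.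

Where does the whole saddle point stand? Over the five bonds, on average the several forming and breaking bonds stand at 64% of their change in bond order, and the transition state is late.

In short: a barrier of 59.0 kcal/mol in electronic energy at B3LYP-D3/TZVP in the gas phase (above the separate reactants, each as the data set optimised it on its own); a late transition state. A second calculation, at the more reliable ωB97M-V/def2-TZVP//B3LYP-D3(BJ)/def2-SVP and with each molecule at its lowest located minimum, gives this step a forward barrier of 71.1 kcal/mol.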